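The question: how high is the barrier of the step `C[C:3](=[O:4])[CH:6]=[C:9]=[O:2].FC[C:7]#[CH:8]>>C[c:3]1[o:4][cH:8][c:7](CF)[c:9](=[O:2])[cH:6]1`, and which choices change the number quoted for it?

As drawn, C9 is the ketene carbon between O2 and C6. C6 carries one hydrogen and stands next to C3, the carbonyl carbon that bears O4 and a methyl group. In the alkyne, C8 is the terminal carbon with its hydrogen, and C7 bears the fluoromethyl group. Two bonds form, O4-C8 and C9-C7. C3-C6 rises to a double bond, while O4-C3 and C6-C9 drop to single bonds and C7-C8 drops from a triple to a double bond. The ring of the drawn product has six members. As drawn, from left to right, this step is a [4+2] cycloaddition of an alpha-oxoketene with an alkyne to a 4H-pyran-4-one.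

The forecaster reasoned that alkynes were poorer partners than alkenes or carbonyls for this ketene, because their pi systems were stiffer and less polarizable. It thought the fluoromethyl group on C7 would lower the alkyne's donor ability slightly. The forecaster expected a barrier above those of more nucleophilic partners. The forecaster expected a negative reaction energy because two sigma bonds would replace two pi bonds. It reasoned that one of those pi bonds belonged to a high-energy cumulated ketene. It thought the conjugated product ring would add some delocalization.

Turning to energies, what follows is electronic energy at ωB97M-V/def2-TZVP on geometries from B3LYP-D3(BJ)/def2-SVP in the gas phase wherever nothing else is named, with each barrier counted from the separated molecules. The calculation gives a 22.2 kcal/mol barrier in electronic energy above the separated molecules at ωB97M-V/def2-TZVP//B3LYP-D3(BJ)/def2-SVP in the gas phase. On that height, the blind forecast of 25.0 kcal/mol for the barrier in electronic energy above the separated molecules at ωB97M-V/def2-TZVP//B3LYP-D3(BJ)/def2-SVP in the gas phase lies 2.8 kcal/mol over the calculated value.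

The minimum at the reactant end of the path is a second starting point, the complex of the two partners. The same saddle point then carries a 26.9 kcal/mol barrier in electronic energy above the complex of the two partners at ωB97M-V/def2-TZVP//B3LYP-D3(BJ)/def2-SVP in the gas phase. Counted from the complex of the two partners the barrier in electronic energy at B3LYP-D3(BJ)/def2-SVP in the gas phase is 6.8 kcal/mol higher than counted from the separated molecules. One caution: in a basis of this size each partner borrows the other's basis functions once the two are close, which lowers the complex and the transition state by a few kcal/mol against the separated molecules (basis-set superposition).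

The next choice is the level of theory, with every geometry kept as it stands. Side by side, with the saddle point and the minima on both sides kept as optimised at B3LYP-D3(BJ)/def2-SVP, the barrier in electronic energy above the separated molecules in the gas phase comes to 13.9 kcal/mol at B3LYP-D3(BJ)/def2-SVP, 18.2 kcal/mol at B3LYP-D3(BJ)/def2-TZVP, 22.7 kcal/mol at ωB97X-D/6-311+G(d,p), 19.5 kcal/mol at ωB97X-D/def2-SVP and 22.2 kcal/mol at ωB97M-V/def2-TZVP. Each level can also be read as a shift against the level of the geometry. Going from B3LYP-D3(BJ)/def2-SVP to B3LYP-D3(BJ)/def2-TZVP//B3LYP-D3(BJ)/def2-SVP, in electronic energy in the gas phase, raises the barrier, counted from the separated molecules, by 4.3 kcal/mol. Likewise, going from B3LYP-D3(BJ)/def2-SVP to ωB97X-D/def2-SVP//B3LYP-D3(BJ)/def2-SVP, in electronic energy in the gas phase, raises the barrier, counted from the separated molecules, by 5.6 kcal/mol. For the third level, going from B3LYP-D3(BJ)/def2-SVP to ωB97X-D/6-311+G(d,p)//B3LYP-D3(BJ)/def2-SVP, in electronic energy in the gas phase, raises the barrier, counted from the separated molecules, by 8.8 kcal/mol.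

Continuum solvent comes last. Going from the gas phase to a conductor-like polarizable continuum model of acetonitrile at B3LYP-D3(BJ)/def2-SVP, in electronic energy, raises the barrier, counted from the separated molecules, by 3.4 kcal/mol, and going from the gas phase to the SMD (solvation model based on density) continuum model of acetonitrile at B3LYP-D3(BJ)/def2-SVP, in electronic energy, raises the barrier, counted from the separated molecules, by 3.2 kcal/mol. For the other solvent, going from the gas phase to a conductor-like polarizable continuum model of toluene at B3LYP-D3(BJ)/def2-SVP, in electronic energy, raises the barrier, counted from the separated molecules, by 1.8 kcal/mol, and going from the gas phase to the SMD (solvation model based on density) continuum model of toluene at B3LYP-D3(BJ)/def2-SVP, in electronic energy, raises the barrier, counted from the separated molecules, by 1.8 kcal/mol.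

The step ends at the product. The path has a -53.9 kcal/mol reaction energy in electronic energy between the minima at the two ends of the path at ωB97M-V/def2-TZVP//B3LYP-D3(BJ)/def2-SVP in the gas phase. The geometry's own level yields a -58.4 kcal/mol reaction energy in electronic energy between the minima at the two ends of the path at B3LYP-D3(BJ)/def2-SVP in the gas phase. The two sides show a -60.4 kcal/mol reaction energy in electronic energy between the separate, relaxed molecules of the two sides at ωB97M-V/def2-TZVP//B3LYP-D3(BJ)/def2-SVP in the gas phase. The blind forecast of -48.0 kcal/mol for the reaction energy in electronic energy between the separate, relaxed molecules of the two sides at ωB97M-V/def2-TZVP//B3LYP-D3(BJ)/def2-SVP in the gas phase lies 12.4 kcal/mol over the calculated value.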